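On seeing `COC(=O)c1ccc(/[CH:6]=[CH:2]/[CH2:8][O:7][C:5]#[N:9])cc1` beside `[CH2:8]=[CH:2][C@@H:6]([N:9]=[C:5]=[O:7])c1ccc(C(=O)OC)cc1`, the forecaster thought of a single sigmatropic shift in which the cyanate group moves across the allyl unit. The drawn structures fix the bookkeeping. O7 is bonded to the methylene carbon C8, C8 to C2, and C2 is doubly bonded to C6, the carbon that carries the aryl ring with its methyl ester. The O7-C8 bond breaks. The N9-C6 bond forms. C8-C2 rises to a double bond, C2-C6 drops to a single bond, C5-O7 rises to a double bond, N9-C5 drops from a triple to a double bond, and the cyanate group is redrawn as an isocyanate bound through nitrogen. The reacting atoms N9, C5, O7, C8, C2 and C6 form a ring of six atoms at the transition state.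

The forecaster reasoned that no intermediate is needed. It reasoned that the terminal nitrogen is nucleophilic and that the isocyanate is much more stable than the cyanate, so the barrier should stay on the low side. The forecaster argued that the aryl ring is conjugated with the double bond in the reactant and would lose that conjugation in the product, which should push the barrier somewhat upward. The forecaster also assumed that the aryl ring could stabilise positive charge building at C6 while the bond to oxygen loosens. From this it expected a polarised saddle point, in which the breaking bond would be clearly stretched while the forming bond would still be long. The forecaster judged that the absence of solvent would keep the charge separation from going ionic, so the geometry should remain cyclic. Weighing a stretched breaking bond against a distant forming bond, the forecaster concluded that the transition state would sit midway between the two ends.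

Geometry comes before energy. In the optimised reactant the bond to be given up appears as O7-C8 measuring 1.48 Å at the reactant end of the path. At the saddle point the calculation finds O7-C8 measuring 2.09 Å at the transition state. For this breaking bond, the forecast of 2.05 Å for O7-C8 is 0.04 Å shorter than the calculated value and counts as a hit. The nitrogen end of the ring shows N9-C6 measuring 2.50 Å, and the finished bond is N9-C6 measuring 1.45 Å at the product end of the path. The blind forecast of 2.40 Å for N9-C6 at the transition state is 0.10 Å shorter than the calculated value and counts as a hit.

How far each bond has come is a matter of bond orders, for which a convention is needed: charges are IAO charges and bond orders are Wiberg bond orders in the IAO basis, at B3LYP-D3(BJ)/def2-SVP. The ring at the saddle point contains O7-C8 with a bond order of 0.30 at the transition state and N9-C6 with a bond order of 0.15. The allyl carbons are joined by C8-C2 with a bond order of 1.46 and C2-C6 with a bond order of 1.46. Within the migrating group the calculation has C5-O7 with a bond order of 1.52 and N9-C5 with a bond order of 2.38. Expressed as progress, O7-C8 has covered 64% of the way to its product bond order, whereas N9-C6 has covered 16% of the way to its product bond order. Over both, the two forming and breaking bonds have made 40% of their change in bond order on average. On the position of the saddle point along the path, the blind forecast that the transition state would be central holds: the saddle point is central.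

The charges can be followed atom by atom. N9 goes from a charge of -0.32 e on N9 at the reactant end of the path to a charge of -0.42 e on N9 at the transition state. O7 carries a charge of -0.29 e on O7 at the reactant end of the path and then a charge of -0.39 e on O7 at the transition state.

The energies remain, and their convention is this: the level is ωB97M-V/def2-TZVP//B3LYP-D3(BJ)/def2-SVP in the gas phase and the energies are given in electronic energy, unless something else is named; a barrier is counted from the minimum at the reactant end of the path. The two ends of the path are separated by a reaction energy in electronic energy between the minima at the two ends of the path at ωB97M-V/def2-TZVP//B3LYP-D3(BJ)/def2-SVP in the gas phase that comes to -23.8 kcal/mol. For the climb itself, keeping the structures of the saddle point and of the minima on both sides as B3LYP-D3(BJ)/def2-SVP gave them, the barrier in electronic energy above the minimum at the reactant end of the path in the gas phase is 13.5 kcal/mol at B3LYP-D3(BJ)/def2-SVP, 11.0 kcal/mol at B3LYP-D3(BJ)/def2-TZVP, 17.6 kcal/mol at ωB97X-D/6-311+G(d,p), 20.7 kcal/mol at ωB97X-D/def2-SVP and 18.4 kcal/mol at ωB97M-V/def2-TZVP. Against that last value, the blind forecast of 23.0 kcal/mol for the barrier in electronic energy above the minimum at the reactant end of the path at ωB97M-V/def2-TZVP//B3LYP-D3(BJ)/def2-SVP in the gas phase lies 4.6 kcal/mol over the calculated value.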